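`CN(C)C[CH:2](N)[CH2:7][OH:6]`

C2 of this amino alcohol carries a primary amino group, one hydrogen and a methylene arm ending in a dimethylamino group, and its neighbour C7 carries the hydroxyl oxygen O6 and two hydrogens, one of them H7: `CN(C)C[CH:2](N)[CH2:7][OH:6]>>[H]/[O+:6]=[C-:7]\[H].CN(C)C[CH2:2]N`. In this step a carbon-hydrogen bond forms, a carbon-carbon bond breaks, a carbon-hydrogen bond breaks and a carbon-oxygen single bond becomes a double bond; the steps of its class, steps that start from one molecule, taken from two public data sets and computed anew, all share this pattern of bonds between the same elements. Membership goes by the changing bonds and by which of them share an atom, not by what else the molecule bears; the largest member has 10 non-hydrogen atoms. The starting material is a single open-chain molecule with a three-carbon backbone, and the reacting atoms are the two carbons C2 and C7, the hydrogen H7 on C7 and the oxygen O6. H7 changes partner: C7-H7 breaks and C2-H7 forms. C2-C7 breaks, and that cuts the molecule in two. C7-O6 rises to a double bond. At the saddle point C2, C7 and H7 form a three-membered ring, and O6 stands outside it. In the one-carbon product, `[H]/[C-:7]=[O+:6]\[H]`, C7 bears one hydrogen and a double bond to O6, and O6 bears one hydrogen; as drawn, O6 has a formal positive charge and C7 a formal negative charge. The other product, `CN(C)C[CH2:2]N`, is a diamine in which C2 bears the former H7 where C7 stood.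
Both barriers count from the minimum at the reactant end of the path, at B3LYP-D3(BJ)/def2-SVP in the gas phase, with geometries and harmonic frequencies of that level; in this class one molecule passes through the saddle point. The energy that vibrations keep at absolute zero, the zero-point energy, differs between starting point and saddle point: that difference is added to the electronic barrier. In electronic energy the barrier is 82.2 kcal/mol, with zero-point energy 77.3 kcal/mol: this step's correction comes to -4.9 kcal/mol. 199 of this class's steps give a median correction of -4.3 kcal/mol; their middle four fifths span -5.3 kcal/mol to -3.2 kcal/mol; the step told here lies inside that range. On a further step of the class take 4.3 kcal/mol off the electronic barrier and keep a margin of 1.1 kcal/mol: that held in at least four of five counted steps. Here: 77.9 kcal/mol with the median correction, 77.3 kcal/mol by the calculation: 0.6 kcal/mol apart, inside the margin.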